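Student: Which bonds change when this nitrile imine reacts with this aldehyde, and what does the barrier of the step tell me about a further step of the class?

Tutor: Begin with what sits on the reacting atoms. In `COC(=O)[C:4]#[N+:1][N-:3]C` the carbon end, C4, carries a methyl ester group, and the nitrogen end, N3, carries a methyl group and a formal negative charge; the central atom N1 carries a formal positive charge and is bonded to C4 by a triple bond. In `c1coc([CH:9]=[O:8])n1` the carbonyl carbon C9 carries one hydrogen and an oxazole ring, attached at the ring carbon that lies between the ring oxygen and the ring nitrogen, and O8 is its carbonyl oxygen. The product drawn is `COC(=O)[C:4]1=[N:1][N:3](C)[C@H:9](c2ncco2)[O:8]1`. The step drawn here, read from left to right, is a 1,3-dipolar cycloaddition of a nitrile imine to a carbonyl group.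

Two new bonds link the two molecules: C4-O8 forms between the ester-bearing carbon and the carbonyl oxygen, and N3-C9 forms between the methylated nitrogen and the carbonyl carbon. C4-N1 is drawn as a triple bond on the left and as a double bond on the right. O8-C9 drops to a single bond. At the saddle point the reacting atoms form a ring of five atoms. The formal charges on N1 and N3 are absent from the drawn product. C9 in the product bears four different substituents, namely hydrogen, the oxazole ring, N3 and O8, and the drawing gives it one configuration.

Barriers are heights above the separated molecules; nothing was optimised in a solvent model: the gas-phase geometries are kept, and the energy in such a model is computed on them as they are; every barrier here is an electronic energy at B3LYP-D3(BJ)/def2-SVP. For this step a barrier of 2.2 kcal/mol in the gas phase stands beside one of 3.3 kcal/mol in a conductor-like polarizable continuum model of toluene: a change of +1.1 kcal/mol. Looking at all 54 counted steps of this class, the shift of the barrier has +1.6 kcal/mol as its median and +1.0 kcal/mol to +2.1 kcal/mol as the span of eight in ten; this step belongs to those counted and lies within that span. For a further step that belongs to this class, add 1.6 kcal/mol to the value in the gas phase, and the result estimates that step's barrier in the conductor-like model of toluene, plus or minus 0.6 kcal/mol, the farthest that the span runs from its median; what the margin covers is the shift's spread among the counted steps, not a model's error. On the present step 2.2 kcal/mol plus 1.6 kcal/mol comes out at 3.8 kcal/mol; in the conductor-like model of toluene the calculation finds 3.3 kcal/mol, a distance of 0.5 kcal/mol, inside the margin; without the 1.6 kcal/mol of the rule the gap is 1.1 kcal/mol.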